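Notes to self on what the barrier of this step means.

In `[CH2:2]=[CH:6][C:3](=[CH2:4])OC` the methoxy group sits on C3; C3 is double-bonded to the methylene end C4 and singly bonded to C6, and C6 is double-bonded to the methylene end C2. In `[CH2:9]=[C:5](F)C(=O)OC` C5 bears the fluorine and the ester group and is double-bonded to the methylene end C9. The step as drawn: `CO[C:3]([CH:6]=[CH2:2])=[CH2:4].COC(=O)[C:5](F)=[CH2:9]>>COC(=O)[C@:5]1(F)[CH2:4][C:3](OC)=[CH:6][CH2:2][CH2:9]1`. As drawn, from left to right, this step is a Diels-Alder reaction. C2-C9 and C4-C5 are the two bonds that form, and they close a six-membered ring. C6-C3 rises to a double bond, while C2-C6, C3-C4 and C9-C5 each drop to a single bond.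

The forecaster reasoned that the methoxy group would raise the diene's filled frontier orbital and that the ester group would lower the empty orbital of the other partner. It thought the fluorine on C5 would slow the step by raising that empty orbital a little and by making C5 pyramidalize. The forecaster expected the new quaternary centre to put the barrier above that of a simple acrylate with this diene. The forecaster reasoned that turning two pi bonds into two sigma bonds would release a lot of energy. It expected the quaternary carbon with its fluorine to trim that slightly.

Before any energy, a convention for these notes: unless the sentence names something else, read every energy as electronic energy at ωB97M-V/def2-TZVP on geometries from B3LYP-D3(BJ)/def2-SVP in the gas phase and every barrier as measured from the separated molecules. The calculation gives a 20.4 kcal/mol barrier at ωB97M-V/def2-TZVP//B3LYP-D3(BJ)/def2-SVP in the gas phase, in electronic energy, above the separated molecules. On the height of the climb, the blind forecast of 17.0 kcal/mol for the barrier in electronic energy above the separated molecules at ωB97M-V/def2-TZVP//B3LYP-D3(BJ)/def2-SVP in the gas phase was 3.4 kcal/mol too low.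

The starting point of that count is open to choice. The two partners also form a complex at the reactant end of the path, and that minimum is a starting point of its own. The same saddle point carries a 24.6 kcal/mol barrier at ωB97M-V/def2-TZVP//B3LYP-D3(BJ)/def2-SVP in the gas phase, in electronic energy, above the complex of the two partners. The distance between the two zeros is quoted at the level of the geometries. Counted from the complex of the two partners the barrier in electronic energy at B3LYP-D3(BJ)/def2-SVP in the gas phase is 6.1 kcal/mol higher than counted from the separated molecules. One caution: in a basis of this size each partner borrows the other's basis functions once the two are close, which lowers the complex and the transition state by a few kcal/mol against the separated molecules (basis-set superposition).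

Next comes the level of theory, with the structures left untouched. With the saddle point and the minima on both sides kept as optimised at B3LYP-D3(BJ)/def2-SVP, the barrier in electronic energy above the separated molecules in the gas phase comes to 12.4 kcal/mol at B3LYP-D3(BJ)/def2-SVP, 21.8 kcal/mol at B3LYP/6-31G(d), 14.0 kcal/mol at PBE0-D3(BJ)/def2-TZVP, 19.5 kcal/mol at ωB97X-D/6-311+G(d,p) and 20.4 kcal/mol at ωB97M-V/def2-TZVP. Taking the shifts one at a time, from B3LYP-D3(BJ)/def2-SVP to B3LYP/6-31G(d)//B3LYP-D3(BJ)/def2-SVP the barrier, counted from the separated molecules, rises by 9.4 kcal/mol; both barriers are in electronic energy in the gas phase. The second comparison: from B3LYP-D3(BJ)/def2-SVP to ωB97X-D/6-311+G(d,p)//B3LYP-D3(BJ)/def2-SVP the barrier, counted from the separated molecules, rises by 7.1 kcal/mol; both barriers are in electronic energy in the gas phase. And the third: from B3LYP-D3(BJ)/def2-SVP to PBE0-D3(BJ)/def2-TZVP//B3LYP-D3(BJ)/def2-SVP the barrier, counted from the separated molecules, rises by 1.6 kcal/mol; both barriers are in electronic energy in the gas phase.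

Four last swaps, one at a time. At B3LYP-D3(BJ)/def2-SVP, in electronic energy, a conductor-like polarizable continuum model of acetonitrile in place of the gas phase moves the barrier, counted from the separated molecules, by 0.4 kcal/mol: the two values count as about the same. Then, at B3LYP-D3(BJ)/def2-SVP, in electronic energy, the SMD (solvation model based on density) continuum model of acetonitrile in place of the gas phase moves the barrier, counted from the separated molecules, by 0.9 kcal/mol: the two values count as about the same. The next swap: at B3LYP-D3(BJ)/def2-SVP, in electronic energy, a conductor-like polarizable continuum model of toluene in place of the gas phase moves the barrier, counted from the separated molecules, by 0.2 kcal/mol: the two values count as about the same. And finally, at B3LYP-D3(BJ)/def2-SVP, in electronic energy, the SMD (solvation model based on density) continuum model of toluene in place of the gas phase moves the barrier, counted from the separated molecules, by 0.3 kcal/mol: the two values count as about the same.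

Now to where the step leads. The path ends with a reaction energy of -36.2 kcal/mol at ωB97M-V/def2-TZVP//B3LYP-D3(BJ)/def2-SVP in the gas phase, in electronic energy, between the minima at the two ends of the path. It also carries a reaction energy of -32.9 kcal/mol at B3LYP-D3(BJ)/def2-SVP in the gas phase, in electronic energy, between the minima at the two ends of the path. The step has a reaction energy of -49.4 kcal/mol at ωB97M-V/def2-TZVP//B3LYP-D3(BJ)/def2-SVP in the gas phase, in electronic energy, between the separate, relaxed molecules of the two sides. The blind forecast of -40.0 kcal/mol for the reaction energy in electronic energy between the separate, relaxed molecules of the two sides at ωB97M-V/def2-TZVP//B3LYP-D3(BJ)/def2-SVP in the gas phase was 9.4 kcal/mol too high.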